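Student: What happens to the bonds when `CC[O-]` meets `CC(C)[S+](C)C`, and how high is the climb?

Tutor: Let us begin at the reactant end of the path, with the two partners in front of us, and write the step out as drawn: `CC[O-:1].CC(C)[S@+:7](C)[CH3:5]>>CC[O:1][CH3:5].CC(C)[S:7]C`. Take the left side one partner at a time. The anion is a two-carbon chain that ends in oxygen, and that oxygen is labelled O1. The cation is built around a sulfur, labelled S7, and S7 carries three carbon groups: an isopropyl group and two methyl groups. One of these methyl groups has its carbon labelled C5. Now go over to the right side. O1 is bonded to C5 in the ether `CC[O:1][CH3:5]`, and S7 has kept its isopropyl group and the other methyl group in the neutral sulfide `C[S:7]C(C)C`. Comparing the two sides tells you which bonds are concerned: O1-C5 forms and C5-S7 breaks. Every other bond stays as drawn.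

As drawn, from left to right, this step is a bimolecular nucleophilic substitution at an onium salt by an anion.

To follow this step along its path we need two conventions, and I give them once. Energies are given in electronic energy at B3LYP-D3(BJ)/ma-def2-SVP (with p functions on hydrogen) in a conductor-like polarizable continuum model of acetonitrile and a barrier is counted from the complex of the two partners, unless something else is named; the geometries were optimised in that medium too. Likewise, by bond order is meant the Wiberg bond order in the IAO basis, by charge the IAO charge.

Put your finger on the two pairs of atoms in question, O1 with C5 and C5 with S7. In the calculation, once 1% of the stretch of the path in which the bonds change lies behind, the electronic energy at B3LYP-D3(BJ)/ma-def2-SVP (with p functions on hydrogen) in a conductor-like polarizable continuum model of acetonitrile has come to 8.3 kcal/mol above the complex of the two partners; O1-C5 measures 2.51 Å (bond order 0.06), C5-S7 measures 1.85 Å (0.93).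

Keep those two pairs in view as we go on along the path. Where does the transition state lie?

The transition state is reached at 36% of the stretch of the path in which the bonds change.

How high is the barrier?

The calculation finds a 14.4 kcal/mol barrier at B3LYP-D3(BJ)/ma-def2-SVP (with p functions on hydrogen) in a conductor-like polarizable continuum model of acetonitrile, in electronic energy, above the complex of the two partners. Beside it stands an 18.9 kcal/mol barrier at ωB97M-V/def2-TZVP//B3LYP-D3(BJ)/ma-def2-SVP (with p functions on hydrogen) in a conductor-like polarizable continuum model of acetonitrile, in electronic energy, above the complex of the two partners.

Is this transition state early or late?

Early or late is judged here by the bond orders: on average the two forming and breaking bonds have come 34% of their way at the transition state (early under 40%, late over 60%), which makes it early; the place on the way, in per cent of the stretch, is a second measure. The path runs in one stage.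

Now come back to O1, C5 and S7, and read the two distances at the transition state. Once 36% of the stretch of the path in which the bonds change lies behind, the electronic energy at B3LYP-D3(BJ)/ma-def2-SVP (with p functions on hydrogen) in a conductor-like polarizable continuum model of acetonitrile has come to 14.4 kcal/mol above the complex of the two partners; O1-C5 measures 2.15 Å (bond order 0.31), C5-S7 measures 2.16 Å (0.62). The point at 36% of that stretch is not the path's end: its energy stands 48.6 kcal/mol above the minimum at the product end of the path. Across the step, the calculation gives a -34.2 kcal/mol reaction energy at B3LYP-D3(BJ)/ma-def2-SVP (with p functions on hydrogen) in a conductor-like polarizable continuum model of acetonitrile, in electronic energy, between the minima at the two ends of the path.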